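Question: how far can the median barrier of a class of reactions stand in for the barrier of one of its members?

Answer. How far can a median speak for a single case? The case taken is `C[c:2]1[nH][c:7](N)[cH:4][cH:6]1>>C[C@:2]12N[C@@:7]1(N)[CH:4]=[CH:6]2`, and its structures come first. The reactant `C[c:2]1[cH:6][cH:4][c:7](N)[nH]1` is a five-membered ring of four carbons and one nitrogen; C2 bears a methyl group and C7 an amino group, and both carbons sit next to the ring nitrogen. In the product `C[C@@:2]12[CH:6]=[CH:4][C@:7]1(N)N2` these two carbons are joined directly. C7-C2 forms, so the nitrogen now bridges two bonded carbons, and the molecule becomes two fused rings, one of three atoms and one of four. In the drawings C7-C4 drops to a single bond, C4-C6 rises to a double bond, and C2-C6 drops to a single bond. The reacting atoms form a ring of four atoms at the saddle point, while the ring of three atoms runs through C2, C7 and the spectator ring nitrogen. Only one new bond is made and nothing is cleaved.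

What defines the group of reactions to which this case is assigned? What makes these reactions one class: C7-C2 forms, and C7-C4 and C4-C6 and C2-C6 change their bond order; one reactant molecule; the RGD1 data set, computed anew at B3LYP-D3(BJ)/def2-SVP. Nothing else is shared by rule. The numbers of the class are counted over the 37 reactions of this class from the RGD1 data set that we have computed anew, each with a path of our own that joins its two ends.

How long is the new bond at the saddle points of that group? The spread runs between a 10th-percentile C7-C2 length of 1.85 Å at the transition states of the class and a 90th-percentile C7-C2 length of 1.94 Å. What does that say for the present case? For the length, the class card's estimate of 1.89 Å for C7-C2 at the transition state, made without this reaction, came out 0.03 Å too long. The optimised saddle point itself has a C7-C2 distance of 1.86 Å at the transition state. On its place along the path, the transition state is early.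

Now the energies, and a convention is needed: what follows is electronic energy at ωB97M-V/def2-TZVP on geometries from B3LYP-D3(BJ)/def2-SVP in the gas phase wherever nothing else is named, with each barrier counted from the minimum at the reactant end of the path. How high do the barriers of the group lie? The anchor is a median barrier of the class of 84.2 kcal/mol in electronic energy above the minimum at the reactant end of the path. Toward the upper end of the distribution stands a 90th-percentile barrier of the class of 96.4 kcal/mol. What do the steps cost from end to end? The calculations yield a median reaction energy of the class of 66.3 kcal/mol in electronic energy.

What does the card say for this case when its own result is kept out of the count? In the comparison, the class card's estimate of 83.5 kcal/mol for the barrier in electronic energy above the minimum at the reactant end of the path at ωB97M-V/def2-TZVP//B3LYP-D3(BJ)/def2-SVP in the gas phase, made without this reaction, came out 11.8 kcal/mol too low. How reliable is this way of estimating across the group? Tested on itself, the card shows a mean absolute error of 6.6 kcal/mol for the card's own estimate of the barrier in electronic energy (the median of the other members), each member left out in turn. As a count of close hits, for 16% of the members the left-out estimate lies within two kcal/mol of the calculated barrier.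

What remains is the case's own result. Between the monocyclic reactant and the bicyclic product lies a reaction energy of 74.6 kcal/mol in electronic energy between the minima at the two ends of the path at ωB97M-V/def2-TZVP//B3LYP-D3(BJ)/def2-SVP in the gas phase. For the closure of C7-C2 the calculation finds a 95.3 kcal/mol barrier in electronic energy above the minimum at the reactant end of the path at ωB97M-V/def2-TZVP//B3LYP-D3(BJ)/def2-SVP in the gas phase.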